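On the left of `CC/[N:9]=[C:1](\C)[N:5](C)[C:2](C)=O>>CC[N:9](/[C:1](C)=[N:5]/C)[C:2](C)=O`, C1 is the amidine carbon and bears a methyl group. N5 bears a methyl group and an acetyl group, whose carbonyl carbon is C2; besides N5, C2 carries its own methyl group and a doubly bonded oxygen. N9 bears an ethyl group and stands at the other end of the double bond to C1.

The step drawn here, read from left to right, is a 1,3-shift of an acyl group between the two nitrogens of an amidine.

What does each nitrogen hold in the reactant? N5 has three single bonds, to C1, to C2 and to its methyl group. N9 has two neighbours, C1 and the methylene carbon of the ethyl group. Neither nitrogen carries a hydrogen or a formal charge, and the molecule holds no ring as drawn.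

Which bonds change between the two structures? C2-N5 breaks and C2-N9 forms. N5-C1 rises to a double bond, and C1-N9 drops to a single bond.

Which groups take no part in these changes? The methyl group on C1, the methyl group on N5, the ethyl group on N9, and the methyl group and the oxygen on C2 stay on the atoms that hold them in the reactant.

What is new in the product? N9 now bears three groups: the ethyl group, the acetyl group and C1. N5 keeps two neighbours, C1 and its methyl group, and the double bond from C1 now runs to N5. The two structures hold the same atoms, so they are isomers.

Both barriers are electronic energies in the gas phase, counted from the reactant at its lowest located minimum, on geometries from B3LYP-D3(BJ)/def2-SVP. This step's barrier is 30.3 kcal/mol at B3LYP-D3(BJ)/def2-SVP and 30.3 kcal/mol at B3LYP-D3(BJ)/def2-TZVP: it moves by 0.0 kcal/mol. Among the 49 steps of its class computed alike the median move is +0.2 kcal/mol; between -0.4 kcal/mol and +1.0 kcal/mol lie eight of ten: this step lies inside that span. The class's median move, +0.2 kcal/mol, is small: what counts on a next step of this class computed alike is the allowance: the barrier at B3LYP-D3(BJ)/def2-SVP with the median added came within 0.8 kcal/mol of the barrier at B3LYP-D3(BJ)/def2-TZVP in eight of ten or more of these steps. This step's own sum, 30.5 kcal/mol, misses its barrier at B3LYP-D3(BJ)/def2-TZVP by 0.2 kcal/mol: within the allowance; with nothing added the two barriers lie 0.0 kcal/mol apart; this step is one of the 49 steps counted.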